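At the reactant end of the path two separate molecules lie side by side: `[CH:6]#[N+:9][NH-:1]`, a chain of three heavy atoms, and `O=C1C=CC(=O)N1C[CH:7]=[CH2:2]`, a cyclic imide whose ring nitrogen carries an allyl group. In the three-atom chain the carbon C6 is drawn with a triple bond to N9, which bears the formal positive charge, and N9 is joined to N1, which bears the formal negative charge and one hydrogen. In the allyl group the inner carbon C7 is joined by a double bond to the terminal methylene carbon C2. The imide ring has a carbon-carbon double bond of its own, flanked by the two carbonyl groups, and it appears unchanged in the product `O=C1C=CC(=O)N1C[C@@H:7]1[CH:6]=[N:9][NH:1][CH2:2]1`.

Comparison of the drawn structures gives the list of changes. C6-C7 forms and N1-C2 forms, so a ring of five atoms closes through C6, N9, N1, C2 and C7. C6-N9 drops to a double bond, and C7-C2 drops to a single bond. C7 becomes a stereocentre that carries the methylene link to the imide nitrogen.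

Three questions are open. Does the path run through an intermediate? Where in the course of the bond changes does the transition state lie, and how high is it? How far has each of the two new bonds come there?

Two conventions are needed to follow the path: by bond order is meant the Wiberg bond order in the IAO basis, by charge the IAO charge, and unless something else is named, an energy here is an electronic energy at B3LYP-D3(BJ)/def2-SVP in the gas phase, and a barrier is counted from the complex of the two partners.

As to the form of the profile, the path runs in one stage. The top of the profile is located next: the transition state comes at 36% of the stretch of the path in which the bonds change, and judged by how far the bond changes have come, the transition state is early. The five reacting atoms form a ring there, and the calculation assigns to this point a 9.4 kcal/mol barrier in electronic energy above the complex of the two partners at B3LYP-D3(BJ)/def2-SVP in the gas phase. A single-point energy on the same geometry yields an 11.3 kcal/mol barrier in electronic energy above the complex of the two partners at ωB97M-V/def2-TZVP//B3LYP-D3(BJ)/def2-SVP in the gas phase. For the two new bonds, at the transition state, C6-C7 and N1-C2 are about equally far along.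

Beyond the saddle point the quantities to watch are the two closing distances, one between carbon atoms and one between nitrogen and carbon, and the bond orders that go with them. In the computed path, at 49% of the stretch of the path in which the bonds change the electronic energy at B3LYP-D3(BJ)/def2-SVP in the gas phase is 6.5 kcal/mol above the complex of the two partners, with C6-C7 at 2.17 Å (bond order 0.46), N1-C2 at 2.23 Å (0.42).

What remains to inspect is the product end, where the five-membered ring is drawn with single bonds at both new junctions and the question is what lengths and bond orders the two contacts have reached. On the optimised path, at 98% of that stretch the energy is -47.4 kcal/mol, with C6-C7 at 1.61 Å (bond order 0.95), N1-C2 at 1.68 Å (0.91).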